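The step as drawn is `Clc1ccc([C@@H:3]([C:5]#[CH:8])[O:1][CH:7]=[CH2:4])cc1>>Clc1ccc([CH:3]=[C:5]=[CH:8][CH2:4][CH:7]=[O:1])cc1`. The step drawn here, read from left to right, is a propargyl Claisen-type [3,3]-sigmatropic rearrangement to an allene.

In the reactant, C3 is a stereocentre and carries four groups: one hydrogen, a para-chlorophenyl ring, the ethynyl group through C5, and the oxygen O1. The aryl ring is attached directly to C3, and its chlorine stands para to that point of attachment, outside the set of reacting atoms. O1 links C3 to a vinyl group, so the reactant is a vinyl ether. The alkyne is terminal: C5 bears no hydrogen and is bonded to C3 and C8, while C8 bears one hydrogen. The vinyl group carries no substituent: C7 bears one hydrogen and is bonded to O1, and C4 is a methylene end with two hydrogens. The atoms C4, C7, O1, C3, C5 and C8 thus lie in one chain, with C4 and C8 at its two ends and O1-C3 at its middle. One new carbon-carbon bond, C4-C8, forms between the chain ends, and O1-C3 breaks. The other four bonds change order. C7-O1 rises to a double bond, as does C3-C5, and C4-C7 drops to a single bond. C5-C8, a triple bond in the reactant, becomes a double bond. At the saddle point, the reacting atoms form a ring of six atoms. The product has a new allene unit with C5 at its centre; C3 bears the aryl ring and one hydrogen, and C8 bears one hydrogen and the methylene carbon C4, which links it to the new aldehyde group of C7 and O1.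

Geometries from B3LYP-D3(BJ)/def2-SVP; on them electronic energies in the gas phase, barriers from the reactant at its lowest located minimum. 24.8 kcal/mol at B3LYP/def2-SVP, 23.6 kcal/mol at B3LYP-D3(BJ)/def2-SVP: this step's barrier moves by -1.2 kcal/mol between the two. Over 112 steps of the class, computed alike, that change has a median of -2.3 kcal/mol; its middle eight tenths run from -3.9 kcal/mol to -1.1 kcal/mol: this step lies inside that span. Add the class's median to a barrier at B3LYP/def2-SVP: in eight of ten or more of these steps the sum lay within 1.6 kcal/mol of the barrier at B3LYP-D3(BJ)/def2-SVP; on a next step of the class allow for as much. On this step itself 24.8 kcal/mol with the median added gives 22.5 kcal/mol, 1.1 kcal/mol from the 23.6 kcal/mol at B3LYP-D3(BJ)/def2-SVP: within that allowance.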